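Take the two partners in turn and read the groups off the drawing, starting with `CCC(=O)/[CH:5]=[S+:1]/[O-:4]`. On C5 you find one hydrogen and a carbonyl group, and the carbonyl carbon carries an ethyl group. C5 is double-bonded to S1, and S1 carries O4, with the formal plus charge on S1 and the formal minus charge on O4. Now the other partner, `C[C:2]#[C:8]Br`. Its triple bond joins C2, which carries a methyl group, to C8, which carries a bromine. Write both partners down with their product and you have the step: `CCC(=O)/[CH:5]=[S+:1]/[O-:4].C[C:2]#[C:8]Br>>CCC(=O)[C@@H:5]1[S:1][O:4][C:2](C)=[C:8]1Br`. As drawn, from left to right, this step is a 1,3-dipolar cycloaddition of a sulfine (a thiocarbonyl oxide) to an alkyne. This sulfine has two forms, and this step starts from the one with the larger group on carbon across from the oxygen; its barrier and reaction energy count from that form alone.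

Now read the right-hand side for yourself. The product holds a ring of five atoms: one sulfur, one oxygen and three carbons. The carbonyl group sits on C5, the methyl group on C2 and the bromine on C8. Two bonds form, C5-C8 and O4-C2. C5-S1 drops to a single bond. C8-C2 is drawn triple on the left and double on the right.

Keep three things in mind as you go: where the transition state lies, how high it stands, and how far the bond changes have come there. For the numbers ahead, here the level is B3LYP-D3(BJ)/def2-SVP in the gas phase, energies are told in electronic energy and a barrier is measured from the complex of the two partners, save where something else is named. By bond order is meant the Wiberg bond order in the IAO basis, by charge the IAO charge. The path runs in one stage.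

Now follow the path from the reactant end, with your eye on the two new bonds, C5-C8 and O4-C2. 26% into the stretch of the path in which the bonds change, the electronic energy at B3LYP-D3(BJ)/def2-SVP in the gas phase stands at 18.8 kcal/mol above the complex of the two partners; C5-C8 is 2.34 Å long (bond order 0.22), O4-C2 is 2.32 Å long (0.17).

Where does the transition state lie? The transition state comes at 35% of the stretch of the path in which the bonds change.

How high does it stand? The calculation gives a barrier that comes to 19.8 kcal/mol above the complex of the two partners, in electronic energy at B3LYP-D3(BJ)/def2-SVP in the gas phase. Beside it stands a barrier that comes to 26.6 kcal/mol above the complex of the two partners, in electronic energy at ωB97M-V/def2-TZVP//B3LYP-D3(BJ)/def2-SVP in the gas phase.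

How far have the bond changes come at the transition state? Judged by how far the bond changes have come at the transition state, 28% on average (under 40% early, over 60% late), the transition state is early; the per cent of the stretch says where it lies on the way, which is another measure.

Go on along the path now, and read C5-C8 and O4-C2 once more. 97% into the stretch of the path in which the bonds change, the electronic energy at B3LYP-D3(BJ)/def2-SVP in the gas phase stands at 37.5 kcal/mol below the complex of the two partners; C5-C8 is 1.57 Å long (bond order 0.97), O4-C2 is 1.47 Å long (0.97). From the point at 97% of that stretch the energy has 23.3 kcal/mol yet to fall to the minimum at the product end of the path. The step has a reaction energy of -60.8 kcal/mol between the minima at the two ends of the path, in electronic energy at B3LYP-D3(BJ)/def2-SVP in the gas phase. The def2-SVP basis is too small for the bonds of oxidised sulfur. With the geometries unchanged, a better level, ωB97M-V/def2-TZVP, gives this step a reaction energy of -53.9 kcal/mol.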